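As drawn, an imine carbon carrying a carboxylic acid group stands next to a methylene group, and that methylene group stands next to a ketone carbon carrying an ethynyl group: `[H]/N=[C:1](\[C:4](=O)O)[CH2:8][C:7](=O)C#C>>N=[C:1]=[CH2:8].C#C[C:7](=O)[C:4](=O)O`. Its class: steps of two public data sets, computed anew, in which bonds between the same elements form, break and change their order in the same pattern.

The reactant `[H]/N=[C:1](/[CH2:8][C:7](=O)C#C)[C:4](=O)O` is a single open chain with no ring in it. Its four reacting atoms are all carbon and lie in a row: C4, C1, C8, C7. C1 is the imine carbon, with a double bond to a nitrogen that bears one hydrogen, and with single bonds to C4 and C8. C4 is the carbon of the carboxylic acid group, with its carbonyl oxygen and its hydroxyl group. C8 is the methylene carbon and bears two hydrogens. C7 is the ketone carbon, with its carbonyl oxygen and the ethynyl group. The two ends of the row, C4 and C7, share no bond in the reactant.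

In this step one molecule becomes two. C4-C7 forms, C8-C7 and C4-C1 break, and C8-C1 rises to a double bond. No bond to hydrogen, oxygen or nitrogen stands among the bonds that change. At the saddle point the reacting atoms form a ring of four atoms, C1, C8, C7 and C4. One product, the ketenimine `[CH2:8]=[C:1]=N`, holds C1 between the nitrogen and C8, a methylene end; the other, `C#C[C:7](=O)[C:4](=O)O`, holds the carboxylic acid group on C7 beside the ethynyl group and the ketone oxygen.

Counted from the minimum at the reactant end of the path: electronic energies, gas phase, geometries from B3LYP-D3(BJ)/def2-SVP throughout. From B3LYP/def2-SVP to B3LYP-D3(BJ)/def2-SVP this step's barrier goes from 87.5 kcal/mol to 86.8 kcal/mol: by -0.7 kcal/mol. Over 413 steps of the class, computed alike, that change has a median of -0.5 kcal/mol; its middle eight tenths run from -1.3 kcal/mol to +0.1 kcal/mol: this step lies inside that span. Between B3LYP/def2-SVP and B3LYP-D3(BJ)/def2-SVP the class's median move is small, -0.5 kcal/mol: on a next step of this class computed alike it is the allowance that counts: 0.8 kcal/mol around the barrier at B3LYP/def2-SVP with the median added, as in eight of ten or more of these steps. For this step the sum is 87.0 kcal/mol and the barrier at B3LYP-D3(BJ)/def2-SVP 86.8 kcal/mol: 0.2 kcal/mol apart, within the allowance; taken as it is, the barrier at B3LYP/def2-SVP misses that at B3LYP-D3(BJ)/def2-SVP by 0.7 kcal/mol; this step is one of the 413 steps counted.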